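`CCC(=O)/[CH:7]=[CH:1]/[CH2:3][B:8](OC)OC`

The bond to make is B8-C7 and the bond to break is B8-C3, in the reaction `CCC(=O)/[CH:7]=[CH:1]/[CH2:3][B:8](OC)OC>>CCC(=O)[C@H:7]([CH:1]=[CH2:3])[B:8](OC)OC`. As drawn, from left to right, this step is a 1,3-borotropic shift of an allylboron compound.

The reactant is an open-chain ethyl ketone. Its carbonyl carbon bears the ethyl group on one side and C7 on the other. C7 carries one hydrogen and is joined by a trans double bond to C1, which also carries one hydrogen. C1 is joined by a single bond to C3, a methylene carbon, and C3 holds the boron atom B8. B8 bears two methoxy groups, and these stay on it through the step. B8 has three bonds on both sides of the arrow, and neither side carries a formal charge. The three carbons C3, C1 and C7 make up the allyl unit, with B8 on its C3 end in the reactant. Neither molecule contains a ring. The carbonyl group, the ethyl group and the methoxy groups stay as drawn.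

In the same step, C3-C1 rises to a double bond and C1-C7 drops to a single bond. In the product, C7 is a stereocentre, drawn with one configuration, and bears hydrogen, B8, the carbonyl carbon and C1, while C3 is now the methylene end of a terminal vinyl group. The transition state in the calculation has the ketone's carbonyl group s-cis to the reacting C1-C7 double bond.

Geometries from B3LYP-D3(BJ)/def2-SVP; on them electronic energies in the gas phase, barriers from the reactant at its lowest located minimum. Between B3LYP/def2-SVP and B3LYP-D3(BJ)/def2-SVP this step's barrier moves by -3.3 kcal/mol: from 40.7 kcal/mol to 37.4 kcal/mol. The class's own record, 131 steps computed alike: a median move of -2.2 kcal/mol, eight of ten from -3.0 kcal/mol to -1.4 kcal/mol: this step lies under the lower end of that span. In eight of ten or more of these steps the class's median, added to the barrier at B3LYP/def2-SVP, gave the barrier at B3LYP-D3(BJ)/def2-SVP to within 0.8 kcal/mol: on a next step of the class computed alike allow for that much. For this step the sum is 38.5 kcal/mol and the barrier at B3LYP-D3(BJ)/def2-SVP 37.4 kcal/mol: 1.1 kcal/mol apart, outside the allowance; taken as it is, the barrier at B3LYP/def2-SVP misses that at B3LYP-D3(BJ)/def2-SVP by 3.3 kcal/mol; this step is one of the 131 steps counted.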